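Which bonds have to be made and which have to be broken in `COC(=O)[C:7](C)=[N+:5]=[N-:1].N#C[C:9]#[C:3]C#N>>COC(=O)[C@:7]1(C)[N:5]=[N:1][C:3](C#N)=[C:9]1C#N`? The step drawn here, read from left to right, is a 1,3-dipolar cycloaddition of a diazo compound to an alkyne. Two bonds form, C7-C9 and N1-C3, and no bond breaks outright. C7-N5 drops to a single bond and C9-C3 drops to a double bond, while N5-N1 is drawn as a double bond on both sides of the arrow.

The left-hand molecule is a diazo ester. Its diazo carbon, C7, carries a methyl group and a methyl ester group and is joined by a double bond to N5. N5 carries the formal plus charge and is joined in turn to the end nitrogen, N1, which carries the formal minus charge. The right-hand molecule is dicyanoacetylene: a carbon-carbon triple bond between C9 and C3, with a cyano group on each of these two carbons. Both ends of this alkyne carry the same group, so C9 and C3 are told apart by their labels alone: C9 is the carbon that meets the diazo carbon C7, and C3 is the carbon that meets the end nitrogen N1.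

What is new in the product is a ring of five atoms: C7, N5, N1, C3 and C9. C7 now bears four different partners, namely the methyl group, the ester group, N5 and C9, and the product is drawn with a defined configuration there. No formal charge is drawn on N5 or N1 any more, and C3 and C9 each still bear a cyano group.

The geometries come from B3LYP-D3(BJ)/def2-SVP; the barriers, electronic energies in the gas phase, count from the separated molecules. This step's barrier reads 8.2 kcal/mol at B3LYP-D3(BJ)/def2-SVP and 10.6 kcal/mol at B3LYP-D3(BJ)/def2-TZVP, a move by +2.4 kcal/mol. In its class, 226 steps computed alike, the same change comes to +2.8 kcal/mol in the median and to between +1.8 kcal/mol and +4.6 kcal/mol in eight of ten: this step lies inside that span. The barrier at B3LYP-D3(BJ)/def2-SVP with the class's median added came within 1.8 kcal/mol of the barrier at B3LYP-D3(BJ)/def2-TZVP in eight of ten or more of these steps: allow for as much on a next step of the class. This step's own sum, 11.0 kcal/mol, misses its barrier at B3LYP-D3(BJ)/def2-TZVP by 0.4 kcal/mol: within the allowance.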